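`F[B-:8](F)([CH2:1][CH:6]=[CH2:4])[N+:9](CC1OCCO1)=[CH2:2]`

You start at boron. B8 carries two fluorines and the allyl group, which is joined to boron through its methylene carbon C1. From C1 the chain runs on to C6, and C6 is double-bonded to the terminal methylene C4. Beside boron stands N9, and B8-N9 links the two halves of the molecule. As drawn, B8 bears the formal minus charge and N9 the formal plus charge. N9 is double-bonded to C2, a bare methylene carbon. The remaining group on N9 is a methylene that leads on to a ring. That ring holds five atoms, two of them oxygen.

Here is the whole reaction as drawn: `F[B-:8](F)([CH2:1][CH:6]=[CH2:4])[N+:9](CC1OCCO1)=[CH2:2]>>F[B:8](F)[N:9](CC1OCCO1)[CH2:2][CH2:4][CH:6]=[CH2:1]`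

On the right-hand side you find C2 joined to C4, C1 as the new terminal methylene, and boron holding its two fluorines and N9, with both formal charges gone. What kind of step is this? As drawn, from left to right, this step is a transfer of the allyl group from boron to the imine carbon within the adduct of an allylborane with an imine, over a ring of six, giving an aminoborane.

Now compare the two sides and list the changes for yourself. C4-C2 forms. C1-B8 breaks. N9-C2 drops to a single bond, C4-C6 drops to a single bond, and C6-C1 rises to a double bond. Go round from B8 through C1, C6, C4, C2 and N9 and back to B8, and you have counted a ring of six.

As you walk along the path, keep one convention in mind: energies are given in electronic energy at B3LYP-D3(BJ)/def2-SVP in the gas phase and a barrier is counted from the minimum at the reactant end of the path, unless something else is named. Bond orders are Wiberg bond orders in the IAO basis. Along the path the bonds change in one stage.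

Put your eye on C4 and C2, then on C1 and B8. 2% into the stretch of the path in which the bonds change, the electronic energy at B3LYP-D3(BJ)/def2-SVP in the gas phase stands at 1.2 kcal/mol above the minimum at the reactant end of the path; C4-C2 is 2.75 Å long (bond order 0.09), C1-B8 is 1.65 Å long (0.82).

Where does the transition state lie? 39% of the stretch of the path in which the bonds change lies before the transition state.

How high is it? You are looking at a barrier that comes to 5.2 kcal/mol in electronic energy above the minimum at the reactant end of the path at B3LYP-D3(BJ)/def2-SVP in the gas phase. Next to it stands a barrier that comes to 9.0 kcal/mol in electronic energy above the minimum at the reactant end of the path at ωB97M-V/def2-TZVP//B3LYP-D3(BJ)/def2-SVP in the gas phase.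

How far along is the transition state by the bond orders? The two forming and breaking bonds have made 33% of their change in bond order at the transition state, on average: by that measure (under 40% early, over 60% late) it is early; where it lies on the way, in per cent of the stretch, is another measure.

At the saddle point, the six atoms B8, C1, C6, C4, C2 and N9 lie roughly as in the chair form of cyclohexane. Now go back to C4-C2 and C1-B8 at that spot. 39% into the stretch of the path in which the bonds change, the electronic energy at B3LYP-D3(BJ)/def2-SVP in the gas phase stands at 5.2 kcal/mol above the minimum at the reactant end of the path; C4-C2 is 2.15 Å long (bond order 0.40), C1-B8 is 1.78 Å long (0.63).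

From the point at 39% of that stretch the energy has 31.0 kcal/mol yet to fall to the minimum at the product end of the path. The calculation gives a reaction energy that comes to -25.8 kcal/mol in electronic energy between the minima at the two ends of the path at B3LYP-D3(BJ)/def2-SVP in the gas phase.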